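The step as drawn is `O=[N+]([O-])c1cc[c:5]([N+:2]#[C-:4])cc1>>O=[N+]([O-])c1cc[c:5]([C:4]#[N:2])cc1`. As drawn, from left to right, this step is a rearrangement of an isocyanide to a nitrile.

On the left stands para-nitrophenyl isocyanide, a benzene ring that carries two groups opposite each other. Ring carbon C5 bears the isocyanide group, and the nitro group stands para to C5. The isocyanide group is bound to the ring through its nitrogen, N2, which carries a formal plus charge. Its terminal carbon, C4, carries a formal minus charge, and a triple bond joins the two atoms. On the right stands para-nitrobenzonitrile. Its cyano group is bound to the ring through carbon: C4 is now the atom on C5, and N2 is the terminal atom. One bond forms and one breaks. The new bond is C5-C4, between the ring carbon and the carbon of the group. The bond that is lost is C5-N2, between that ring carbon and the nitrogen of the group. C5 is the atom common to both bonds. The formal charges on N2 and C4 are gone on the product side.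

The level is B3LYP-D3(BJ)/def2-SVP in the gas phase, for geometries and harmonic frequencies too; a reaction energy here is the product side's energy less the reactant side's, taken between the reactant and the product, each at its lowest located minimum; throughout this class one molecule becomes another; each species counts as an ideal gas at 1 atm, 298.15 K. This step's reaction energy is -18.7 kcal/mol in electronic energy and -18.3 kcal/mol in free energy: a correction of +0.4 kcal/mol. Across all classes, over 14,077 computed steps in which one molecule becomes another (none larger than 26 non-hydrogen atoms), the median correction is 0.0 kcal/mol, four in five from -1.7 kcal/mol to +2.8 kcal/mol; so a step of no known class is estimated by its electronic reaction energy unchanged, with 2.8 kcal/mol as the margin. The 192 steps counted for this class have their median correction at +0.4 kcal/mol, and four in five of the corrections lie between +0.1 kcal/mol and +0.5 kcal/mol; the step told here stands inside that range. With the class known, add 0.4 kcal/mol to a further step's electronic reaction energy to get the one in free energy, with a margin of 0.3 kcal/mol (how far that range reaches from its median); neither margin says how accurate a reaction energy is at this level: each measures the spread of the correction. Here the rule by the count of molecules leaves -18.7 kcal/mol as it stands, and the calculation gives -18.3 kcal/mol: a gap of 0.4 kcal/mol, inside that rule's margin of 2.8 kcal/mol. The class's rule on this step: -18.7 kcal/mol plus 0.4 kcal/mol gives -18.3 kcal/mol, which is the computed value to the tenth; of the two the class's rule lands nearer.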